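Read from the structures as drawn, the reaction is `O=c1o[cH:5][cH:9][cH:6][cH:4]1.COC(=O)[C:7](NC(C)=O)=[CH2:8]>>COC(=O)[C@:7]1(NC(C)=O)[C@H:5]2OC(=O)[C@H:4]([CH:6]=[CH:9]2)[CH2:8]1`.

As drawn, from left to right, this step is a Diels-Alder reaction of a 2-pyrone with an alkene.

What sits on the labelled atoms of the pyrone? Its ring holds one oxygen and five carbons. The carbonyl carbon stands between the ring oxygen and C4, and the ring is a cyclic ester. C5 stands on the other side of the ring oxygen. C6 and C9 lie between C4 and C5. Each of these four labelled carbons bears one hydrogen and no other group.

What sits on the alkene? Its double bond joins C7 and C8. C8 is a methylene end with two hydrogens. C7 bears no hydrogen: it bears a methyl ester group through the ester carbon and an acetylamino group through the nitrogen.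

Which bonds change? Two bonds form, both between the two molecules. C4-C8 is a new bond that joins the carbon beside the carbonyl carbon to the methylene end. C5-C7 is a new bond that joins the carbon beside the ring oxygen to the carbon with the ester and acetylamino groups. With the pyrone written in alternating bonds, C4-C6 and C9-C5 are its double bonds, and each drops to a single bond. C8-C7 drops to a single bond. C6-C9 rises to a double bond. No bond breaks.

What is new in the product? A ring of six carbons is new: C4, C6, C9, C5, C7 and C8. The carbonyl carbon and the oxygen of the pyrone now span C4 and C5 as a lactone bridge of two atoms, and the product is bicyclic. C7 is a quaternary ring carbon with the ester and acetylamino groups, and C6-C9 is the sole carbon-carbon double bond. C4, C5 and C7 are drawn as stereocentres.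

In this class two molecules meet at the saddle point; level, geometries and harmonic frequencies: B3LYP-D3(BJ)/def2-SVP; ideal gases, 298.15 K, 1 atm each; barriers count from the separated molecules. From electronic to Gibbs free energy a barrier adds three changes: zero-point energy, thermal enthalpy, and entropy times minus the temperature. This reaction's barrier: 14.2 kcal/mol in electronic energy, 29.3 kcal/mol in free energy; the correction is +15.1 kcal/mol. The entropy term alone comes to +14.6 kcal/mol: at the saddle point two molecules move as one unit, and free motion has turned into vibration. Four in five of 34 counted reactions of the class show a correction from +14.8 kcal/mol to +16.1 kcal/mol, median +15.5 kcal/mol; here it lies inside that range. What to try on a further reaction of the class: add 15.5 kcal/mol, allow a margin of 0.7 kcal/mol; at least four cases in five stayed inside that. Here: 29.7 kcal/mol by the sum, 29.3 kcal/mol by the calculation: 0.4 kcal/mol apart, inside the margin.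

How often such an estimate holds was counted on some computed cases of the class; for further cases it may hold less often.

With the geometries unchanged, a better level, ωB97M-V/def2-TZVP, gives this step an electronic barrier of 21.7 kcal/mol.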